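Student: How close can somebody come to the barrier and the transition state of this ring closure from the drawn structures alone?

Let us begin with what the forecaster could see, and what not. It saw the two drawn molecules, the product, the bonds that change, and the method that was going to be applied. It saw no energy, no length and no bond order. To fix the names, partner A is `[CH:2]#[N+:6][NH-:5]`, which bears C2, N5 and N6, and partner B is `[CH2:3]=[C:7](C)CO`, which bears C3 and C7. As drawn, C2 and N5 are the two ends of a chain of three atoms with N6 in the middle, and N5 bears the formal negative charge. In the other molecule C3 is a plain methylene end, while C7 bears a methyl group and a hydroxymethyl group. The product `C[C@:7]1(CO)[CH2:3][CH:2]=[N:6][NH:5]1` is a ring of five atoms. In it C2-C3 is a new bond and N5-C7 is a new bond as well, C3-C7 drops to a single bond, and C2-N6 drops from a triple to a double bond.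

From there the forecaster reasoned toward its guesses. It thought that this kind of three-atom partner is reactive toward a simple alkene, so the climb out of the complex should be low. The forecaster argued that two sigma bonds are made at the cost of two pi bonds, so the reaction should release a lot of energy. For that reason it expected an early transition state with both new bonds still long. The forecaster also reasoned that the bond to the substituted carbon C7 should lag, so it expected C2-C3 to be the shorter of the two contacts.

Now to the calculation, and the geometry comes first. At the saddle point the reacting atoms form a ring of five atoms, with a single imaginary frequency of 346i cm-1. The optimised structure has C2-C3 at 2.15 Å at the transition state. On that contact, the forecast of 2.20 Å for C2-C3 was 0.05 Å too long, which counts as a hit. The other contact appears as N5-C7 at 2.73 Å. The forecast of 2.60 Å for N5-C7 was 0.13 Å too short, which counts as a hit.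

How far have the two bonds come at this point? A convention is needed before that can be said: the charges are IAO charges and the bond orders are of Wiberg's kind, in the IAO basis, at B3LYP-D3(BJ)/def2-SVP. Counted in this way, C2-C3 has covered 32% of the way to its product bond order at the transition state, and N5-C7 has covered 16% of the way to its product bond order. The mean is also available: on average the two forming bonds stand at 24% of their change in bond order. Regarding the place of the saddle point on the path, the blind forecast that the transition state would be early holds: this is an early transition state.

The energies are left, and they need a convention of their own: barriers are counted from the complex of the two partners; unless something else is named they are given in electronic energy, in the gas phase, at ωB97M-V/def2-TZVP//B3LYP-D3(BJ)/def2-SVP. The far end of the path lies at a reaction energy of -63.2 kcal/mol in electronic energy between the minima at the two ends of the path at ωB97M-V/def2-TZVP//B3LYP-D3(BJ)/def2-SVP in the gas phase. For the climb itself, the computed result is a barrier in electronic energy above the complex of the two partners at ωB97M-V/def2-TZVP//B3LYP-D3(BJ)/def2-SVP in the gas phase that comes to 12.7 kcal/mol. As to the height, the blind forecast of 10.0 kcal/mol for the barrier in electronic energy above the complex of the two partners at ωB97M-V/def2-TZVP//B3LYP-D3(BJ)/def2-SVP in the gas phase was 2.7 kcal/mol too low.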